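What is the barrier of the step `O=[C:4]([N:9]=[N+:8]=[N-:5])[c:7]1cccc(-c2cccnc2)c1>>[N:5]#[N:8].O=[C:4]=[N:9][c:7]1cccc(-c2cccnc2)c1` in two kinds of calculation, where does the difference between them stand among the steps of its class, and what is to be allowed for on a next step of that class?

The reacting carbon C4 in `[N-:5]=[N+:8]=[N:9][C:4](=O)[c:7]1cccc(-c2cccnc2)c1` is a carbonyl carbon: it bears a doubly bonded oxygen, the azide chain through N9, and the benzene ring through C7. That six-membered ring carries, meta to C7, a six-membered pyridine ring, whose point of attachment has one ring carbon between it and the ring nitrogen. The azide chain runs N9, N8, N5, with a double bond between each neighbouring pair as drawn, a formal positive charge on N8 and a formal negative charge on N5. As drawn, from left to right, this step is a Curtius rearrangement.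

Two bonds break and one forms. C7-C4 breaks, so the benzene ring parts from the carbonyl carbon. N9-N8 breaks, so the azide chain is cut between N9 and N8. C7-N9 forms: the ring carbon that has parted from C4 is now joined to the nitrogen that C4 keeps. C4-N9 rises to a double bond, and N8-N5 rises to a triple bond. N8 and N5 leave as a separate molecule, `N#N`, with neither formal charge remaining. The other product, `O=[C:4]=[N:9][c:7]1cccc(-c2cccnc2)c1`, is an isocyanate: C4 now bears two double bonds, one to oxygen and one to N9, and N9 bears C7. The carbon-oxygen double bond at C4 is unchanged as drawn, and so are both six-membered rings and the bond between them.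

On geometries from B3LYP-D3(BJ)/def2-SVP throughout: electronic energies in the gas phase, with barriers from the reactant at its lowest located minimum. This step's barrier reads 36.0 kcal/mol at M06-2X/def2-TZVP and 31.8 kcal/mol at ωB97M-V/def2-TZVP, a move by -4.2 kcal/mol. Among the 203 steps of its class computed alike the median move is -3.8 kcal/mol; between -4.3 kcal/mol and -3.4 kcal/mol lie eight of ten: this step lies inside that span. A next step of this class computed alike: its barrier at M06-2X/def2-TZVP plus the class's median, give or take 0.5 kcal/mol, is what to expect at ωB97M-V/def2-TZVP: it held in eight of ten or more of these steps. Tried on this step: 32.2 kcal/mol expected, 31.8 kcal/mol found at ωB97M-V/def2-TZVP: off by 0.4 kcal/mol, inside the allowance.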